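The bonds at stake here lie between an aryl methyl ketone bearing a quinuclidinyl amide and a tosylated iridium diamine hydride: `C[C:6](c1ccc(C(=O)[NH:8][C@H]2CN3CCC2CC3)cc1)=[O:3].[IrH+:9]<-1<-2<-3<-4<-5([N:7](S(c6ccc(cc6)C)(=O)=[O:1])CC[NH2:5]5)<-[cH]5[cH]4[cH-]1[cH]2[cH]35>>C[C@@H:6](c1ccc(C(=O)[NH:8][C@H]2CN3CCC2CC3)cc1)[OH:3].[Ir+:9]1<-2<-3<-4<-5(<-[cH]6[cH]5[cH-]4[cH]3[cH]26)[N:7](S(c2ccc(C)cc2)(=[O:1])=O)CC[NH:5]1`. By the drawing, C6-H9 and O3-H5 form, and Ir9-H9 and N5-H5 break. The step is the reduction of a carbonyl group by an iridium hydride and the amine bound beside it. At the start Ir9 holds cyclopentadienyl and a tosylated ethylenediamine. Ir9 also holds H9, N5 holds H5, and N7 bears the sulfonyl group with O1. On the ketone, C6 carries O3, a methyl group and the aromatic ring, whose para amide holds H8 on its nitrogen. This is a single step of the cycle, from a complex treated as already formed. The charges drawn on the metal and on its ring cancel, and the complex is neutral. The two molecules form a single complex at the start and at the end. A neural network potential named OrbMol v2 provided the energies and geometries. In the arrangement computed, the aromatic ring on C6 points away from the ring ligand of Ir9.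

The forecaster had the structures, the type of step, the method and a remark on the start, and no number. The forecaster took the metal for electron-rich, with H9 hydridic and N5-H5 polarised as a proton donor, and had the ketone docked through O3 to H5 in an organised hydrogen-bonded complex before any bond changed, which would lower the barrier counted from that minimum. The para amide was held to make C6 more electrophilic, and the unsubstituted ring was judged to cost little, even though the aryl group lost its attractive contact with it. Any contact between H8 and O1 was thought secondary. The forecaster pictured a concerted but asynchronous passage, hydride first and proton late, with no charge separation to stabilise in the gas phase. The forecaster weighed the loss of the strong metal-hydride bond and of the conjugated ketone against nitrogen donation in the amido metal and a retained hydrogen bond to the alcohol, and judged the step mildly uphill. From that it reasoned that the saddle point lay central to slightly late for the hydride, with the forming carbon-hydrogen bond still well stretched.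

OrbMol v2 was fitted to ωB97M-V/def2-TZVPD; a small network trained at that level on like steps corrected its electronic energies. Electronic energies hold no zero-point energy, and a hydrogen moves in this step. Numbers mean gas-phase electronic energy, counted from the starting form. The computation returns a saddle point 31.4 kcal/mol above the start. Only one starting arrangement and conformer of the partners was followed. The guess of 9.0 kcal/mol for the barrier lay 22.4 kcal/mol too low. The second minimum sits 9.6 kcal/mol above the first, which leaves 21.8 kcal/mol for the reverse step. The guess for the end minus the start, 3.0 kcal/mol, proved 6.6 kcal/mol too low.

The geometry then gives the course of the transfer, beginning with the moving hydrogens. The hydride still bridges metal and carbon at the transition state, nearer to carbon, while the proton is on the move. Ir9-H9 is 1.59 Å in the starting form and 1.91 Å at the top of the barrier. For Ir9-H9 at the saddle the guess stood at 1.72 Å, 0.19 Å too short. At the top of the barrier C6-H9 is 1.25 Å, in the final form 1.10 Å. The forecast of 1.50 Å for C6-H9 in the transition structure lay 0.25 Å too long. N5-H5 goes from 1.02 Å in the starting form to 1.21 Å at the top of the barrier. No length is given for O3-H5 at the transition state, where the method is less sure. In the final form O3-H5 comes to 0.97 Å. Turning to the carbonyl, in the starting form O3-C6 is 1.22 Å, at the top of the barrier 1.33 Å, in the final form 1.42 Å. Around the metal, in the starting form Ir9-N5 is 2.13 Å, at the top of the barrier 2.07 Å, in the final form 1.92 Å, and Ir9-N7 passes from 2.11 Å through 2.06 Å at the top of the barrier to 2.03 Å. The angle Ir9-H9-C6 measures 154° at the top of the barrier, and at the top of the barrier the angle N5-H5-O3 comes to 168°. Last, the distance H8···O1 goes from 2.0 Å through 2.5 Å at the top of the barrier to 2.2 Å.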